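Reading this as a synthetic chemist, I start at the reactant end of the path, with two separate molecules and none of the new bonds in place: `Fc1ccc([C:6]#[N+:1][CH2-:4])cc1.FC(F)(F)[CH:5]=[CH2:9]>>Fc1ccc([C:6]2=[N:1][CH2:4][CH2:9][C@H:5]2C(F)(F)F)cc1`. The left-hand molecule is a short chain of three atoms on an aryl ring. C6 carries the ring with its fluorine and is joined to N1 by a triple bond as drawn. N1 bears the formal plus charge and is also joined to C4, a methylene end with the formal minus charge. The two outer atoms of the chain are therefore C6 and C4. The right-hand molecule is a small alkene with a double bond between C5 and C9. C5 bears the trifluoromethyl group and one hydrogen, and C9 is a bare methylene end.

The step drawn here, read from left to right, is a 1,3-dipolar cycloaddition of a nitrile ylide to an alkene.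

The drawing pairs the ends: C6 goes to C5, the carbon with the trifluoromethyl group, and C4 goes to C9, the methylene end. Two bonds form, C6-C5 and C4-C9. C5-C9 drops to a single bond, and C6-N1 drops from a triple to a double bond. The product as drawn holds a five-membered ring with one nitrogen in it. The labels place the aryl ring on C6 and the trifluoromethyl group on C5, on adjacent ring atoms, while C4 and C9 are the two methylene groups between N1 and C5. The carbon-fluorine bonds stay as they are on both sides of the drawing.

That much comes from the structures, and the rest takes the calculation. For everything below, energies are given in electronic energy at B3LYP-D3(BJ)/def2-SVP in the gas phase and a barrier is counted from the complex of the two partners, unless something else is named. Likewise, bond orders are Wiberg bond orders in the IAO basis and charges are IAO charges.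

The atom pairs to watch are C6 with C5 and C4 with C9, the ends of the two new bonds. The point at 25% of the stretch of the path in which the bonds change has an electronic energy at B3LYP-D3(BJ)/def2-SVP in the gas phase of 2.8 kcal/mol above the complex of the two partners, with 2.54 Å for C6-C5 (bond order 0.18), 2.49 Å for C4-C9 (0.22).

Where does the transition state lie? The transition state lies at 28% of the stretch of the path in which the bonds change.

How high is it? The calculation gives a barrier that comes to 2.8 kcal/mol above the complex of the two partners, in electronic energy at B3LYP-D3(BJ)/def2-SVP in the gas phase. Beside it stands a barrier that comes to 4.2 kcal/mol above the complex of the two partners, in electronic energy at ωB97M-V/def2-TZVP//B3LYP-D3(BJ)/def2-SVP in the gas phase.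

How far have the two forming bonds come at that transition state? Early or late is judged here by the bond orders: on average the two forming bonds have come 20% of their way at the transition state (early under 40%, late over 60%), which makes it early; the place on the way, in per cent of the stretch, is a second measure.

Along the path the bonds change in one stage.

For a second look at the path, take the same two pairs, C6 with C5 and C4 with C9. The point at 74% of the stretch of the path in which the bonds change has an electronic energy at B3LYP-D3(BJ)/def2-SVP in the gas phase of 28.0 kcal/mol below the complex of the two partners, with 2.10 Å for C6-C5 (bond order 0.71), 1.69 Å for C4-C9 (0.90).

At 74% of that stretch the path is not yet at its end: the energy there lies 41.4 kcal/mol above the minimum at the product end of the path. The step has a reaction energy that comes to -69.4 kcal/mol between the minima at the two ends of the path, in electronic energy at B3LYP-D3(BJ)/def2-SVP in the gas phase. This step's reaction energy is better taken from ωB97M-V/def2-TZVP, which on the same geometries gives -76.5 kcal/mol.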